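In `C/[C:6](C(=O)O)=[CH:7]\[CH:1](C)[CH:3]=O` the reacting atoms carry plain substituents. C6 bears a methyl group and the carboxylic acid group and is drawn with a double bond to C7. C7 carries only hydrogen and links C6 to C1. C1 is a saturated carbon with a methyl group and the formyl group, whose carbon is C3. In the product `C[C:6](C(=O)O)([CH:3]=O)/[CH:7]=[CH:1]/C` the formyl group stands on C6, next to the methyl and the acid group, and the double bond is drawn between C7 and C1. Reading the two drawings against each other, C1-C3 breaks and C6-C3 forms, while C6-C7 drops to a single bond and C1-C7 rises to a double bond. The reacting atoms C1, C7, C6 and C3 form a ring of four atoms at the transition state.

What would one expect from these drawings alone? The forecaster reasoned that a shift with a single bond made and a single bond given up should pass through one saddle point, and it reasoned that the motion through it would be continuous. The forecaster judged that the product should lie above the reactant, since the alkene would no longer be conjugated with the acid group and C6 would become a quaternary carbon. The forecaster inferred that the transition state should therefore look like the product. The forecaster argued that the old bond to the formyl carbon would have to be largely severed before the new one could take over, and it thought that the substituents on C6 would hold the new bond back. The forecaster expected a shift of this kind to be costly in itself, and it expected the unfavourable energy balance to add to the cost.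

To follow the path, two conventions are needed. For the energies, what follows is electronic energy at B3LYP-D3(BJ)/def2-SVP in the gas phase wherever nothing else is named, with each barrier counted from the minimum at the reactant end of the path. For the bonds, by bond order is meant the Wiberg bond order in the IAO basis.

The place to look is the formyl carbon between its two partners at the top of the profile: 39% into the stretch of the path in which the bonds change, the electronic energy at B3LYP-D3(BJ)/def2-SVP in the gas phase stands at 48.3 kcal/mol above the minimum at the reactant end of the path; C6-C3 is 2.12 Å long (bond order 0.31), C1-C3 is 2.13 Å long (0.31). The climb to this point comes out as a barrier of 48.3 kcal/mol in electronic energy above the minimum at the reactant end of the path at B3LYP-D3(BJ)/def2-SVP in the gas phase. On the same geometries, the second functional gives a barrier of 52.4 kcal/mol in electronic energy above the minimum at the reactant end of the path at ωB97M-V/def2-TZVP//B3LYP-D3(BJ)/def2-SVP in the gas phase. On the height of the climb, the blind forecast of 48.0 kcal/mol for the barrier in electronic energy above the minimum at the reactant end of the path at B3LYP-D3(BJ)/def2-SVP in the gas phase was 0.3 kcal/mol too low, which counts as a hit.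

Where on the path does this saddle point stand? The blind forecast that the transition state would be late does not hold: judged by how far the bond changes have come, the transition state is central.

Next to look at is the product side, where C3 settles on C6 and the distance to C1 opens: 76% into the stretch of the path in which the bonds change, the electronic energy at B3LYP-D3(BJ)/def2-SVP in the gas phase stands at 23.2 kcal/mol above the minimum at the reactant end of the path; C6-C3 is 1.61 Å long (bond order 0.85), C1-C3 is 2.61 Å long (0.06).

Regarding the profile between the two ends, the blind forecast that the path would run in one stage holds: the path has a single stage. As to the sequence of the two bonds at C3, the forecast that C1-C3 would change before C6-C3 along the path has the numbers leaning in its favour: the bond orders at the transition state put the breaking of C1-C3 ahead of the forming of C6-C3, though the lead is not large enough on every measure for a firm call.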